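What happens to the bonds in `COC(=O)[C:9]1=[C:6](Oc2ccccc2)[N:2](C)[C:4](=[O:1])[C:5]1=[O:10]>>COC(=O)[C:9](/[C:6](Oc1ccccc1)=[N:2]/C)=[C:5]=[O:10].[C-:4]#[O+:1]`, and what does the calculation give for this step?

As drawn, from left to right, this step is a loss of carbon monoxide from a pyrrole-2,3-dione to an imidoylketene.

Bonds N2-C4 and C4-C5 break, and no bond forms between atoms that stand apart on the left. C4 has three neighbours on the left, N2, C5 and O1, and one on the right, O1. The reactant is a five-membered ring of one nitrogen and four carbons. In that ring N2 is bonded to C4 and C6, C6 is double-bonded to C9, and C9 is bonded to C5, which closes the ring through C4. C4 carries O1 as a carbonyl oxygen and C5 carries O10 as another, so the ring holds two adjacent carbonyl groups. N2 bears a methyl group, C6 bears a phenoxy group through its oxygen, and C9 bears a methyl ester group.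

Two molecules stand on the right. One is carbon monoxide, made of C4 and O1: C4-O1 rises to a triple bond, drawn with a formal negative charge on C4 and a formal positive charge on O1. The other is an open chain in which N2 and C5 lie at either end of the sequence N2, C6, C9, C5. N2-C6 rises to a double bond, the imine of this product. C9-C6 drops to a single bond. C5-C9 rises to a double bond. C5 now has two neighbours, C9 and O10, each joined to it by a double bond, and that cumulated unit is the ketene.

All energies are electronic energies in the gas phase; a reaction energy is the difference between the separate, relaxed molecules of the two sides; one set of geometries, optimised at B3LYP-D3(BJ)/def2-SVP, serves both levels.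

This step's reaction energy is 36.7 kcal/mol at B3LYP-D3(BJ)/def2-SVP and 26.6 kcal/mol at ωB97M-V/def2-TZVP; the shift is -10.1 kcal/mol.

For this class (226 counted steps), the shift has a median of -10.5 kcal/mol, eight of ten from -11.2 kcal/mol to -9.6 kcal/mol; among those counted, this step lies inside that span.

On a further step of the class, take 10.5 kcal/mol off its reaction energy at B3LYP-D3(BJ)/def2-SVP to estimate the one at ωB97M-V/def2-TZVP, give or take 0.9 kcal/mol, as far as that span reaches from the median; it is the shift's spread that the margin measures: how near either level comes to the true value is another matter.

Applied to this step, the rule turns 36.7 kcal/mol into 26.2 kcal/mol (less 10.5 kcal/mol); the value computed at ωB97M-V/def2-TZVP is 26.6 kcal/mol; the difference, 0.4 kcal/mol, is inside the margin.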